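Of the bonds to be made and broken in `C/[N:6]=[CH:9]/[CH-:5][N+:8]#[C:2]c1ccccc1>>C[n:6]1[cH:9][cH:5][n:8][c:2]1-c1ccccc1`, one is made, C2-N6, and none is broken outright. As drawn, from left to right, this step is a ring closure of a C-imidoyl nitrile ylide to an imidazole. The reactant is an open chain of five reacting atoms. N6 carries a methyl group and is double-bonded to C9, which carries one hydrogen. C9 is singly bonded to C5, the carbon with one hydrogen and the formal negative charge. C5 is bonded to N8, which has the formal positive charge and a triple bond to C2. C2 carries the phenyl group. N6 and C2 are the two ends of the chain, and as drawn they are unconnected. The other changes lie along the chain: C9-N6 drops to a single bond, C5-C9 rises to a double bond, and C2-N8 drops from a triple to a double bond. What is new in the product is the five-membered ring closed by C2-N6, and it has no formal charges. N6 is now a ring nitrogen bearing the methyl group, and C2 bears the phenyl group between N6 and N8.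

Harmonic frequencies, geometries and energies all come from B3LYP-D3(BJ)/def2-SVP; an ideal gas, 1 atm, 298.15 K; both barriers are heights above the reactant at its lowest located minimum; throughout this class one molecule passes through the saddle point. Zero-point energy, thermal enthalpy and entropy all change on the way up; the first two changes, and minus the temperature times the third, make the electronic barrier a free energy of activation. The electronic barrier of this step, 2.0 kcal/mol, becomes 2.3 kcal/mol in free energy: the correction amounts to +0.3 kcal/mol. By itself the entropy term is +1.1 kcal/mol: on one molecule's way to the saddle point, translation and nearly all rotation stay as they were. +0.6 kcal/mol is the median correction over 77 of the class's steps, and +0.1 kcal/mol to +1.2 kcal/mol holds four in five of them; the step told here lies inside that range. For a further step of the class: its electronic barrier plus 0.6 kcal/mol, margin 0.6 kcal/mol: enough in at least four of five counted steps. Tried on this step: 2.0 kcal/mol and 0.6 kcal/mol add up to 2.6 kcal/mol; the calculation gives 2.3 kcal/mol: 0.3 kcal/mol off, inside the margin.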